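In `CC(C)(C)C[C:9]#[CH:2].C1CO[BH:5]O1>>CC(C)(C)C/[CH:9]=[CH:2]/[B:5]1OCCO1`, the alkyne carbon C2 is the terminal one and carries one hydrogen atom. Its partner in the triple bond, C9, carries a methylene group, and that methylene group bears a tert-butyl group. The alkyne is made up of carbon and hydrogen atoms alone. The second reactant, `[BH:5]1OCCO1`, is a five-membered ring of one boron, two oxygen and two carbon atoms. Its boron atom, B5, has three neighbours on the left of the arrow: the two ring oxygens and H5. On the right, B5 again has three neighbours: the two ring oxygens and C2. The former H5 stands on C9 on the right, and C9 keeps its methylene group. C2 keeps its own hydrogen atom, so each carbon of the new double bond carries one hydrogen atom and one other group. Read across the arrow, C2-B5 forms, C9-H5 forms and B5-H5 breaks. The triple bond C2-C9 appears as a double bond on the right. The four atoms C2, C9, B5 and H5 are therefore the reacting centres. The ring atoms other than B5 stay as drawn, and so does the tert-butyl group.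

The step drawn here, read from left to right, is a hydroboration of an alkyne by a free monomeric borane, boron and hydrogen adding to one side over four centres. Here the level is B3LYP-D3(BJ)/def2-SVP in the gas phase, energies are told in electronic energy and a barrier is measured from the complex of the two partners, save where something else is named. By bond order is meant the Wiberg bond order in the IAO basis.

Along the path, the bonds to look at are C2-B5, C9-H5 and B5-H5. In the calculation, 3% of the way along the stretch of the path in which the bonds change, the electronic energy at B3LYP-D3(BJ)/def2-SVP in the gas phase lies 18.7 kcal/mol above the complex of the two partners; C2-B5 measures 2.29 Å (bond order 0.15), C9-H5 measures 2.35 Å (0.00), B5-H5 measures 1.20 Å (0.93).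

Where along the stretch does the transition state lie? The transition state is reached at 43% of the stretch of the path in which the bonds change. How high is the barrier? The calculation finds a 37.1 kcal/mol barrier at B3LYP-D3(BJ)/def2-SVP in the gas phase, in electronic energy, above the complex of the two partners. Beside it stands a 37.7 kcal/mol barrier at ωB97M-V/def2-TZVP//B3LYP-D3(BJ)/def2-SVP in the gas phase, in electronic energy, above the complex of the two partners. How far have C2-B5, C9-H5 and B5-H5 changed at the transition state? The three forming and breaking bonds have made 34% of their change in bond order at the transition state, on average: by that measure (under 40% early, over 60% late) it is early; where it lies on the way, in per cent of the stretch, is another measure. Along the path the bonds change in one stage.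

The next atom to look at is H5, shared by B5-H5 and C9-H5, with C2-B5 beside them. On the computed path, 50% of the way along the stretch of the path in which the bonds change, the electronic energy at B3LYP-D3(BJ)/def2-SVP in the gas phase lies 34.2 kcal/mol above the complex of the two partners; C2-B5 measures 1.66 Å (bond order 0.69), C9-H5 measures 1.50 Å (0.33), B5-H5 measures 1.31 Å (0.51). From the point at 50% of that stretch the energy has 78.9 kcal/mol yet to fall to the minimum at the product end of the path. The calculation gives a reaction energy of -44.7 kcal/mol at B3LYP-D3(BJ)/def2-SVP in the gas phase, in electronic energy, between the minima at the two ends of the path.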